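`C[C:6](=[O:2])[N:7](C)[SiH2:9]c1cc(F)cc(F)c1`

A: Read the drawing from the left. N7 carries a methyl group, C6 and Si9. C6 carries a methyl group and a double bond to O2. Si9 carries two hydrogens and a phenyl ring with two fluorine atoms.

B: And the whole step as drawn?

A: It runs `C[C:6](=[O:2])[N:7](C)[SiH2:9]c1cc(F)cc(F)c1>>C/[C:6]([O:2][SiH2:9]c1cc(F)cc(F)c1)=[N:7]\C`.

A: The step drawn here, read from left to right, is a 1,3-shift of a silyl group from nitrogen to oxygen.

B: Which bonds must change?

A: Si9-O2 forms and Si9-N7 breaks. In the drawing, N7-C6 rises to a double bond and C6-O2 drops to a single bond.

B: What would one expect from the structures alone?

A: The forecaster reasoned that silicon would expand its coordination. It pictured a saddle point with Si9 bonded to N7 and O2 at once. The forecaster argued that the two bond changes would be strongly coupled, with neither clearly preceding the other. Such a path should run in a single stage through one saddle point.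

B: And the position and height of that saddle point?

A: The forecaster reasoned that the step would be roughly thermoneutral to slightly uphill, so the transition state should sit near the middle of the path. The forecaster thought the two fluorine atoms would make Si9 somewhat more electrophilic and lower the barrier slightly. It judged the height from silicon shifts of this type between two heteroatoms.

B: Now to the calculation. On what terms do we read it?

A: Here the level is B3LYP-D3(BJ)/def2-SVP in the gas phase, energies are told in electronic energy and a barrier is measured from the minimum at the reactant end of the path, save where something else is named. By bond order is meant the Wiberg bond order in the IAO basis, by charge the IAO charge.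

B: How do Si9-O2 and Si9-N7 stand near the start of the stretch?

A: 1% of the way along the stretch of the path in which the bonds change, the electronic energy at B3LYP-D3(BJ)/def2-SVP in the gas phase lies 4.0 kcal/mol above the minimum at the reactant end of the path; Si9-O2 measures 2.51 Å (bond order 0.10), Si9-N7 measures 1.81 Å (0.75).

B: Where does the transition state lie?

A: The transition state comes at 52% of the stretch of the path in which the bonds change.

A: The blind forecast that the transition state would be central holds: at the transition state the two forming and breaking bonds stand, on average, at 56% of their change in bond order; under 40% counts as early and over 60% as late, so it is central; the per cent of the stretch measures something else, the place on the way.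

B: How high is it?

A: The calculation gives an 11.2 kcal/mol barrier at ωB97M-V/def2-TZVP//B3LYP-D3(BJ)/def2-SVP in the gas phase, in electronic energy, above the minimum at the reactant end of the path. On the path itself the climb comes to a 13.8 kcal/mol barrier at B3LYP-D3(BJ)/def2-SVP in the gas phase, in electronic energy, above the minimum at the reactant end of the path. The blind forecast of 22.0 kcal/mol for the barrier in electronic energy above the minimum at the reactant end of the path at B3LYP-D3(BJ)/def2-SVP in the gas phase came out 8.2 kcal/mol too high.

B: And the sequence of Si9-O2 and Si9-N7 along the path?

A: The blind forecast that the two bonds would change together along the path is left without a verdict here.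

B: What about the shape of the path?

A: The forecast that the path would run in one stage holds: along the path the bonds change in one stage.

B: Where do Si9-O2 and Si9-N7 stand at the last point you have?

A: 99% of the way along the stretch of the path in which the bonds change, the electronic energy at B3LYP-D3(BJ)/def2-SVP in the gas phase lies 8.0 kcal/mol above the minimum at the reactant end of the path; Si9-O2 measures 1.73 Å (bond order 0.70), Si9-N7 measures 2.55 Å (0.12). The point at 99% of that stretch is not the path's end: its energy stands 2.4 kcal/mol above the minimum at the product end of the path. The step comes with a 5.6 kcal/mol reaction energy at B3LYP-D3(BJ)/def2-SVP in the gas phase, in electronic energy, between the minima at the two ends of the path.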